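A: Drawn with labels, `[H]/N=[C:8](/[N:7]=[CH:11]\[CH:14]=N\[H])[NH:1]C>>[H]/N=[C:14](/[CH2:11][N:7]=[C:8]=N)[NH:1]C` is the first reaction and `[H]/N=[C:3](/C)[N:9](C)N/[C:4](C)=[N:5]/[H]>>[H]/N=[C:3](/C)[NH:5][C@@:4]1(C)N[N:9]1C` is the second reaction.

B: Start on the left of the first reaction, at the methylamino group on N1.

A: One open-chain molecule goes in. C8 carries three nitrogens: N1, which bears a methyl group and a hydrogen; N7; and an imine nitrogen with its own hydrogen. N7 is double-bonded to C11, C11 bears one hydrogen and runs on to C14, and C14 bears H14 and finishes the chain with a second N-H imine group.

B: Follow H14 along the chain from C14.

A: H14 moves one carbon along: C14-H14 breaks and C11-H14 forms. C11 ends up with two hydrogens as a methylene group, and C14 has none left.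

B: Now the methylamino group on N1.

A: It changes carbons. N1-C8 breaks and N1-C14 forms, and N1 keeps its methyl group and its hydrogen. C14 then carries the methylamino group beside its imine group, and the two make an amidine group.

B: C8 has given up a nitrogen; look at N7 and its two bonds.

A: C8-N7 rises to a double bond and C11-N7 drops to a single bond. C8 now stands between two double bonds to nitrogen, one of them its old imine bond, and that is a carbodiimide group. The imine nitrogen on C8 keeps its hydrogen throughout.

B: On the right, then, one open chain: the amidine group on C14, the methylene group at C11, the carbodiimide group through N7.

A: Yes, and no ring anywhere in it. What has gone is the hydrogen on C14, the link from N1 to C8 and the double bond from N7 to C11.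

B: Two bonds form and two break along N1, C8, N7, C11 and C14.

A: At the saddle point the reacting atoms form a ring of six atoms: those five and H14. Each barrier is counted from the minimum at the reactant end of the path; all stand at ωB97M-V/def2-TZVP on geometries from B3LYP-D3(BJ)/def2-SVP in the gas phase. Temperature 298.15 K; zero-point and thermal terms from a frequency calculation at B3LYP-D3(BJ)/def2-SVP. The barrier of the first reaction, kind by kind, in kcal/mol: 72.9 (electronic energy), 69.1 (with zero-point energy), 68.3 (enthalpy), 70.7 (free energy, harmonic, 1 atm), 70.4 (free energy, low modes after Grimme, 1 M).

B: Turn to the second reaction and the imine group on C3.

A: One open-chain molecule goes in here too. Two nitrogens stand joined in the middle: N9, which bears a methyl group, and a nitrogen with one hydrogen and no label. C3 sits on N9 and carries a methyl group and an imine group. C4 sits on the unlabelled nitrogen and carries a methyl group and the imine nitrogen N5, which bears one hydrogen.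

B: Follow C3 with its methyl group and its imine group.

A: That whole imidoyl unit changes nitrogens: N9-C3 breaks and C3-N5 forms. The methyl group and the imine group stay on C3 throughout.

B: N9 has given up C3; look at C4 and the double bond to N5.

A: N9-C4 forms and C4-N5 drops to a single bond. N9, C4 and the unlabelled nitrogen now make a ring of three atoms, and the bond between the two nitrogens lies in that ring. C4 ends up bearing three nitrogens and a methyl group. N5 stands as a link between C4 and C3 with its hydrogen still on it.

B: Two bonds form, one breaks, and the hydrogens on N5 and on the unlabelled nitrogen stay where they were.

A: What is there at the end that was missing at the start is the ring; what has gone is the link from N9 to C3 and the double bond from C4 to N5. At the saddle point the reacting atoms form a ring of four atoms: N9, C3, N5 and C4. The second reaction's barrier in kcal/mol: electronic energy 72.8; with zero-point energy 70.6; enthalpy 70.1; free energy (harmonic, 1 atm) 72.4; free energy (low modes after Grimme, 1 M) 71.5.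

B: Each left side is a single molecule with two N-H imine groups.

A: A move of the standard state from 1 atm to 1 M changes neither free-energy barrier: one species goes in and one saddle point comes out in each reaction. What is left of the last step once the standard state is set aside, about -0.4 in the first reaction and about -0.9 kcal/mol in the second, is the low modes' treatment after Grimme.

B: Compare the right sides by their groups: a carbodiimide group on an open chain in the first reaction, a ring of three atoms in the second reaction.

A: Alike in the two drawings: a carbon-nitrogen link changes partner inside the one molecule, and a double bond to nitrogen drops to a single bond. Apart from that, the first reaction gains a new double bond and moves a hydrogen, and the second reaction closes a ring.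

B: Count the bonds to hydrogen by group, the methyl groups and imine groups included.

A: The first reaction has one methyl group, two imine hydrogens, the hydrogen on N1, and one hydrogen each on C11 and C14. The second reaction has three methyl groups, two imine hydrogens and the hydrogen on the unlabelled nitrogen. Side by side, in the first reaction a hydrogen is among the atoms whose bonds form or break, in the second reaction none is; both start from one molecule and end as one; the two are paired because their electronic barriers lie within 5.0 kcal/mol, their heavy atoms within three, they share no molecule and are not of one class. The two barriers, within 1.0 kcal/mol of each other in electronic energy, lie 1.1 kcal/mol apart in free energy (low modes after Grimme, 1 M), the second reaction's the higher. Zero-point energy gives -1.6, the step to enthalpy -0.3, the step to free energy +0.1 and the last step +0.6 kcal/mol to the first reaction's barrier less the second's: in sum -1.2 kcal/mol, from +0.1 kcal/mol in electronic energy to -1.1 kcal/mol in free energy (low modes after Grimme, 1 M); a plus raises the first reaction's barrier against the second's. The largest of the four parts is that of zero-point energy; in 74 of every 100 pairs of this kind (a hydrogen at the changing bonds in one reaction alone; both from one molecule to one) drawn as this one is, computed alike, in which one step leads at all, the same step leads; zero-point energy and the last step pull against each other. Zero-point energy shifts the first reaction's barrier by -3.8 and the second reaction's by -2.2 kcal/mol; 1.6 kcal/mol lies between the two steps, and the lower one is the first reaction's.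

B: C14-H14 breaks at the end of the open chain, on the carbon that bears the imine group and that N1 joins as well.

A: Above 2,500 cm-1 the first reaction has eight modes in the reactant and seven at the saddle point, the second twelve and twelve; in both the first count equals the number of bonds to hydrogen atoms; C14-H14, the one bond to hydrogen that breaks in the first reaction, stands beside one such mode that is missing at its saddle point; the second reaction has no bond to hydrogen that breaks and keeps every such mode.

B: Each methyl group carries three bonds to hydrogen in both drawings.

A: Split between the bonds to hydrogen and everything else, the first reaction's zero-point step has -4.2 from the modes above 2,500 cm-1 and +0.4 kcal/mol from all other modes together, the second's 0.0 and -2.2 kcal/mol: the part of the modes above 2,500 cm-1 is the lower in the first reaction, by 4.2 kcal/mol.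

B: H14 travels from C14 to C11 along the open chain of the first reaction.

A: The first reaction moves a hydrogen between two neighbouring carbons, the second reaction keeps each hydrogen on its atom, and in this pair, as in 79 of 100 of its kind, the lower zero-point step is that of the reaction with a hydrogen among the atoms whose bonds form or break; here every pair of the kind is counted, whichever step leads, and only the two zero-point steps are compared. The modes above 2,500 cm-1 are the stretches of the bonds to hydrogen; in the first reaction the hydrogen whose bond breaks has no such stretch at the saddle point, and that stretch's zero-point energy comes off the barrier; the modes above 2,500 cm-1 put 4.2 kcal/mol between the two zero-point steps, and all other modes together take back 2.6 kcal/mol of it.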